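Let's start with the reactant, `O=[C:5]1[CH2:3][C@@:6](c2c(F)c(F)c(F)c(F)c2F)(C(F)(F)F)[O:8]1`, and read what is drawn. You see a four-membered ring that holds a carbonyl group. C6 carries a pentafluorophenyl group and a trifluoromethyl group. C3 is a methylene group, and it links C6 to the carbonyl carbon C5. O8 closes the ring between C5 and C6. Here is the whole step: `O=[C:5]1[CH2:3][C@@:6](c2c(F)c(F)c(F)c(F)c2F)(C(F)(F)F)[O:8]1>>O=[C:5]=[O:8].Fc1c(F)c(F)c([C:6](C(F)(F)F)=[CH2:3])c(F)c1F`. As drawn, from left to right, this step is a loss of carbon dioxide from a beta-lactone ([2+2] cycloreversion to an alkene). Two bonds break: C3-C5 and C6-O8.

What might you expect from these structures alone? The forecaster reasoned that the strongly electron-withdrawing groups on C6 should disfavour a polarized transition state. It expected a barrier raised above that of alkyl-substituted analogues. And the energy of the whole step? The forecaster reasoned that forming carbon dioxide and a carbon-carbon double bond should favour the fragments. It thought the alkene would gain only modest conjugation and would be somewhat destabilized by the trifluoromethyl group. It concluded that the step should release a moderate amount of energy.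

Now you need a convention: energies are given in electronic energy at ωB97M-V/def2-TZVP//B3LYP-D3(BJ)/def2-SVP in the gas phase, unless something else is named, and a barrier is counted from the reactant at its lowest located minimum. So how high is the saddle point? The calculation finds a barrier of 49.9 kcal/mol in electronic energy above the reactant at its lowest located minimum at ωB97M-V/def2-TZVP//B3LYP-D3(BJ)/def2-SVP in the gas phase. The blind forecast of 44.0 kcal/mol for the barrier in electronic energy above the reactant at its lowest located minimum at ωB97M-V/def2-TZVP//B3LYP-D3(BJ)/def2-SVP in the gas phase was 5.9 kcal/mol too low.

Is that the only number you can call the barrier? Take the kinds of energy one at a time. With zero-point energy included, you have a barrier of 47.7 kcal/mol in electronic energy with zero-point energy above the reactant at its lowest located minimum at ωB97M-V/def2-TZVP//B3LYP-D3(BJ)/def2-SVP in the gas phase. The enthalpy of activation is the difference in heat content between the saddle point and the reactant, with vibrational and thermal energy counted on top of the electronic energy. Here you get a barrier of 47.8 kcal/mol in enthalpy above the reactant at its lowest located minimum at ωB97M-V/def2-TZVP//B3LYP-D3(BJ)/def2-SVP in the gas phase. The next kind brings in the harmonic treatment, and the calculation has a barrier of 47.8 kcal/mol in free energy (harmonic, 1 atm) above the reactant at its lowest located minimum at ωB97M-V/def2-TZVP//B3LYP-D3(BJ)/def2-SVP in the gas phase. What about the low modes? Their treatment gives a barrier of 47.5 kcal/mol in free energy (low modes after Grimme, 1 atm) above the reactant at its lowest located minimum at ωB97M-V/def2-TZVP//B3LYP-D3(BJ)/def2-SVP in the gas phase. And the standard state? Changing it gives a barrier of 47.5 kcal/mol in free energy (low modes after Grimme, 1 M) above the reactant at its lowest located minimum at ωB97M-V/def2-TZVP//B3LYP-D3(BJ)/def2-SVP in the gas phase.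

Where do you start the count? So far the zero has been the reactant at its lowest located minimum. The path has a starting point of its own, at its reactant end. That zero gives a barrier of 45.2 kcal/mol in electronic energy above the minimum at the reactant end of the path at ωB97M-V/def2-TZVP//B3LYP-D3(BJ)/def2-SVP in the gas phase.

Where does the step lead? The path yields a -19.1 kcal/mol reaction energy in electronic energy between the minima at the two ends of the path at ωB97M-V/def2-TZVP//B3LYP-D3(BJ)/def2-SVP in the gas phase. The calculation also holds a -21.6 kcal/mol reaction energy in electronic energy between the minima at the two ends of the path at B3LYP-D3(BJ)/def2-SVP in the gas phase. The products show a -10.4 kcal/mol reaction energy in electronic energy between the separate, relaxed molecules of the two sides at ωB97M-V/def2-TZVP//B3LYP-D3(BJ)/def2-SVP in the gas phase. The blind forecast of -14.0 kcal/mol for the reaction energy in electronic energy between the separate, relaxed molecules of the two sides at ωB97M-V/def2-TZVP//B3LYP-D3(BJ)/def2-SVP in the gas phase was 3.6 kcal/mol too low.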